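In the step `Cl[B-:1](Cl)([CH2:7][CH:8]=[CH2:4])[N+:2](C1CCC1)=[CH2:9]>>Cl[B:1](Cl)[N:2](C1CCC1)[CH2:9][CH2:4][CH:8]=[CH2:7]`, with a cyclobutyl group on N2, what changes when a tert-butyl group takes its place, as in `CC(C)(C)[N+:2]([B-:1](Cl)(Cl)[CH2:7][CH:8]=[CH2:4])=[CH2:9]>>CC(C)(C)[N:2]([B:1](Cl)Cl)[CH2:9][CH2:4][CH:8]=[CH2:7]`?

C4-C9 forms and C7-B1 breaks, in the same step. C4-C8 drops to a single bond, C8-C7 rises to a double bond, and N2-C9 drops to a single bond. The chain of C7, C8 and C4 moves from B1 to C9, and B1, N2, C9, C4, C8 and C7 make up a ring of six atoms at the transition state.

The two members differ in the group on N2 and in nothing else. That group sits on an atom bonded to both B1 and C9, the atoms at which C7-B1 breaks and C4-C9 forms; N2 itself belongs to neither of those two bonds. Three questions are open. How high is the barrier in each member? What do the two saddle points look like? Where does each step end?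

Take the barrier. Throughout, unless something else is named, an energy here is an electronic energy at ωB97M-V/def2-TZVP on geometries from B3LYP-D3(BJ)/def2-SVP in the gas phase and a barrier is counted from the reactant at its lowest located minimum. The members are compared by their boat transition states, and the chair ones are left out. From the tert-butyl member to the cyclobutyl member the barrier in electronic energy above the reactant at its lowest located minimum at ωB97M-V/def2-TZVP//B3LYP-D3(BJ)/def2-SVP in the gas phase goes down by 3.0 kcal/mol, from 21.1 kcal/mol to 18.1 kcal/mol.

Now the saddle points. By bond order is meant the Wiberg bond order in the IAO basis, at B3LYP-D3(BJ)/def2-SVP. The bond at B1 comes up for inspection, with B1 directly attached to the varied position. How long is C7-B1 in each member? C7-B1 at the transition state of the cyclobutyl member, 1.93 Å, is shorter than that bond at the transition state of the tert-butyl member, 1.98 Å. Then comes C4-C9, the new bond at C9, the other atom attached to N2. The cyclobutyl saddle point has lengths of 2.06 Å for C4-C9 and 1.93 Å for C7-B1 at the transition state of the cyclobutyl member, and the tert-butyl saddle point has lengths of 2.05 Å for C4-C9 and 1.98 Å for C7-B1 at the transition state of the tert-butyl member. What of the forming bond, the progress of the two bonds and the evenness of their change? The two members are about the same in the C4-C9 distance, the mean share of their change in bond order that the two forming and breaking bonds have made and the synchronicity, all at the transition state. As for the position along the path, the transition state is central in both members.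

Where does the step end? In `[CH2:7]=[CH:8][CH2:4][CH2:9][N:2]([B:1](Cl)Cl)C1CCC1` and `[CH2:7]=[CH:8][CH2:4][CH2:9][N:2]([B:1](Cl)Cl)C(C)(C)C`, B1 holds two chlorine atoms and N2, and C8-C7 is the double bond of the chain. For these two products, the reaction energy in electronic energy between the reactant and the product, each at its lowest located minimum at ωB97M-V/def2-TZVP//B3LYP-D3(BJ)/def2-SVP in the gas phase for the tert-butyl member, -18.3 kcal/mol, is higher than that for the cyclobutyl member, -21.8 kcal/mol.

The pair of barriers also stands at a second level, and there the barrier in electronic energy above the reactant at its lowest located minimum at B3LYP-D3(BJ)/def2-SVP in the gas phase for the cyclobutyl member, 13.6 kcal/mol, is lower than that for the tert-butyl member, 16.1 kcal/mol.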